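`C/[CH:6]=[CH:7]/[CH:1]=[CH:2]/C#N.FC(F)(F)[CH:8]=[O:3]>>C[C@@H:6]1[CH:7]=[CH:1][C@H:2](C#N)[C@H:8](C(F)(F)F)[O:3]1`

`C/[CH:6]=[CH:7]/[CH:1]=[CH:2]/C#N.C[CH:8]=[O:3]>>C[C@@H:6]1[CH:7]=[CH:1][C@H:2](C#N)[C@H:8](C)[O:3]1`

The pair shown is made of two reactions of a single class: from left to right as drawn, a hetero-Diels-Alder reaction of a diene with a heterodienophile each time.

The left-hand side of both members holds the same diene: a carbon chain with double bonds between C6 and C7 and between C1 and C2, linked through C7-C1, with a methyl group on C6 and a cyano group on C2. Beside it stands an aldehyde in which C8 carries a double bond to O3, one hydrogen and the group that varies. The right-hand side of each member is a single molecule, a six-membered ring running through O3, C6, C7, C1, C2 and C8. Two bonds are new there: C2-C8 forms between the cyano-bearing end of the diene and the aldehyde carbon, and C6-O3 forms between the other end of the diene and the aldehyde oxygen. C1-C7 rises to a double bond. C2-C1 drops to a single bond, C7-C6 drops to a single bond and C8-O3 drops to a single bond. The one change from member to member is the group on C8: the trifluoromethyl member carries a trifluoromethyl group there, the methyl member a methyl group. On the left-hand side this group sits on the aldehyde carbon; on the right-hand side it sits on the ring atom C8, next to C2 and O3, and so in both cases on an atom whose bonds change.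

The same structures, those optimised in the gas phase, are used in both media; right-hand side less left-hand side, taken between the separate, relaxed molecules of the two sides: that is either member's reaction energy; two reaction energies within 1.0 kcal/mol of each other are too close to call; otherwise the more negative one is named as the lower; what is compared throughout is the electronic reaction energy at B3LYP-D3(BJ)/def2-SVP. For the reaction energy in the gas phase the calculation returns -26.9 kcal/mol for the trifluoromethyl member and -20.8 kcal/mol for the methyl member; the difference comes to 6.1 kcal/mol, and the lower value belongs to the trifluoromethyl member. The reaction energies in a conductor-like polarizable continuum model of acetonitrile are -25.9 kcal/mol (the trifluoromethyl member) and -17.9 kcal/mol (the methyl member); the two differ by 8.0 kcal/mol, with the trifluoromethyl member the lower. Subtracting the trifluoromethyl member's reaction energy from the methyl member's gives the energy of a formal exchange: the methyl member's reaction forwards, the trifluoromethyl member's backwards. The trifluoromethyl member's reaction energy shifts by +1.0 kcal/mol between the gas phase and the conductor-like model of acetonitrile; the methyl member's shifts by +2.9 kcal/mol: the difference goes from +6.1 kcal/mol to +8.0 kcal/mol, a change of 1.9 kcal/mol. From 470 reactions of this class 479 pairs were formed and counted: the median sizes are 2.1 kcal/mol for the shift of a reaction energy and 0.6 kcal/mol for the change of a difference; in eight pairs out of ten the change stays at 1.3 kcal/mol or less; a lower member can be named in the gas phase in 337 pairs: in the conductor-like model of acetonitrile the same member is lower in 318, the other in 1, and the call is too close in 18; that count includes this pair. Given a further pair from this class, the difference in the gas phase serves as the estimate in the conductor-like model of acetonitrile, to within 1.3 kcal/mol eight times out of ten; the ranking is kept in 318 of 337 ranked pairs; single reaction energies are shifted at least twice as much, 2.1 kcal/mol against 0.6 kcal/mol in the median; the 1.3 kcal/mol reflects how the differences scatter, not how accurate the continuum model is. This pair: a change of 1.9 kcal/mol in the difference, outside the 1.3 kcal/mol that covers eight pairs in ten; the ranking is the same both times: the trifluoromethyl member lies lower in the gas phase and in the conductor-like model of acetonitrile.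

How often such an estimate holds was counted on some computed cases of the class; for further cases it may hold less often.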